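In the reaction `Clc1ccc([C:9]2=[CH:4][C@H:8]3[CH:2]=[CH:5][C@@H:1]2[CH2:3][CH2:7]3)cc1>>Clc1ccc(-[c:9]2[cH:4][cH:8][cH:2][cH:5][cH:1]2)cc1.[CH2:3]=[CH2:7]`, the bonds that have to be broken are C8-C7 and C1-C3, and no new link between separate atoms has to be made. As drawn, from left to right, this step is a retro-Diels-Alder loss of an alkene from a bicyclooctadiene to an arene. The reactant is a bicyclic diene in which three two-carbon bridges join the bridgehead carbons C1 and C8. One bridge runs from C1 through C9 and C4 to C8, with a double bond between C9 and C4. A second runs from C1 through C5 and C2 to C8, with a double bond between C5 and C2. The third runs from C1 through C3 and C7 to C8, with a single bond between C3 and C7. C9 carries a para-chlorophenyl group. C1, C8, C4, C5 and C2 each carry one hydrogen, and C3 and C7 are methylene carbons. The third bridge leaves as ethene, in which C3-C7 rises to a double bond. The six carbons C1, C9, C4, C8, C2 and C5 make up a six-membered ring of the reactant, and this ring ends as a benzene ring of the biaryl product, with the para-chlorophenyl group on C9. C4-C9 and C5-C2, drawn double in the reactant, and C8-C4, C8-C2, C9-C1 and C1-C5, drawn single there, are drawn as bonds of that benzene ring in the product. Nothing was optimised in a solvent model: the gas-phase geometries are kept, and the energy in such a model is computed on them as they are; the level is B3LYP-D3(BJ)/def2-SVP throughout, and the kind of energy is electronic; barriers are heights above the reactant at its lowest located minimum. For this step a barrier of 29.4 kcal/mol in the gas phase stands beside one of 29.2 kcal/mol in a conductor-like polarizable continuum model of toluene; that makes a shift of -0.2 kcal/mol. Taking the 158 counted steps of the class together, the median shift of the barrier is -0.4 kcal/mol; eight of ten lie between -0.6 kcal/mol and -0.1 kcal/mol; this step belongs to those counted and lies within that span. As for a further step of this class, the barrier in the conductor-like model of toluene is estimated as the one in the gas phase less 0.4 kcal/mol; the margin that goes with the estimate is 0.3 kcal/mol, the farthest that the span runs from its median; the margin speaks of the shift alone and leaves open whether the continuum model is right; with 0.3 kcal/mol of margin on 0.4 kcal/mol, eight cases of ten share the sign of the shift, while its size runs from -0.6 kcal/mol to -0.1 kcal/mol. Carried out on this step, the rule gives 29.4 kcal/mol less 0.4 kcal/mol, that is 29.0 kcal/mol; in the conductor-like model of toluene the calculation finds 29.2 kcal/mol; the two lie 0.2 kcal/mol apart, inside the margin; the barrier in the gas phase, left as it is, lies just as far from the value computed in the conductor-like model of toluene, 0.2 kcal/mol.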